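`CCC[N-:5]/[N+:1](C)=[N:4]/C.Cl[C:7]#[CH:2]`

Bonds to make: N4-C7 and N5-C2, in `CCC[N-:5]/[N+:1](C)=[N:4]/C.Cl[C:7]#[CH:2]>>CCC[N:5]1[N:1](C)[N:4](C)[C:7](Cl)=[CH:2]1`. As drawn, from left to right, this step is a 1,3-dipolar cycloaddition of an azimine to an alkyne.

Start with the azimine, `CCC[N-:5]/[N+:1](C)=[N:4]/C`. Its chain of three nitrogens runs N5, N1, N4. N5 is the end with the formal negative charge, and it bears a propyl group. N1, the middle atom, has the formal positive charge and bears a methyl group. N4 is the other end, neutral as drawn, joined to N1 by the double bond and bearing a methyl group of its own. The partner, `Cl[C:7]#[CH:2]`, is chloroacetylene: C7 bears the chlorine, C2 bears the hydrogen, and a triple bond joins the two carbons.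

The pairing is fixed by the labels. N4 bonds to C7, the carbon with the chlorine, and N5 bonds to C2, the carbon with the hydrogen. Nothing is drawn as broken outright. N4-N1 drops to a single bond, and C7-C2 is drawn triple in the alkyne and double in the product. At the saddle point, the reacting atoms N5, N1, N4, C7 and C2 form a ring of five atoms.

The product is `CCC[N:5]1[CH:2]=[C:7](Cl)[N:4](C)[N:1]1C`. New in it is a five-membered ring of three nitrogens and two carbons, closed by N4-C7 and N5-C2, and the formal charges of the azimine are gone from N5 and N1.

Both barriers are electronic energies in the gas phase, counted from the separated molecules, on geometries from B3LYP-D3(BJ)/def2-SVP. 12.4 kcal/mol at B3LYP-D3(BJ)/def2-SVP, 16.1 kcal/mol at B3LYP-D3(BJ)/def2-TZVP: this step's barrier moves by +3.7 kcal/mol between the two. The 255 steps of its class computed alike show +5.2 kcal/mol in the median for that change, eight of ten between +3.7 kcal/mol and +6.3 kcal/mol: this step lies at the lower edge of that span. A next step of this class computed alike: its barrier at B3LYP-D3(BJ)/def2-SVP plus the class's median, give or take 1.5 kcal/mol, is what to expect at B3LYP-D3(BJ)/def2-TZVP: it held in eight of ten or more of these steps. Held against this step: the sum, 17.6 kcal/mol, lies 1.5 kcal/mol from the barrier at B3LYP-D3(BJ)/def2-TZVP, 16.1 kcal/mol: inside the allowance.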